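I look at the reactant `CC(N[CH:1]=O)C(C)[NH2:8]` the way the forecaster did. The forecaster pictured one tight square of C1, H1, H8 and N8 in which all four bond changes would happen at once. The forecaster reasoned that the two hydrogens would have to come within bonding distance of each other. It reasoned that this would go with stretched bonds to both hydrogens and an unfinished carbon-nitrogen bond. The forecaster judged four-centre losses of dihydrogen to be intrinsically very costly. It thought the carbonyl carbon would draw only limited help from its neighbouring nitrogen and oxygen. It thought the tether would do little against the electronic cost. A very high barrier was therefore expected.

I go on to its geometry. The forecaster reasoned that N8 should be close enough to C1 for a hydride-like H1 to be pushed toward H8. It therefore expected a new carbon-nitrogen bond that would be advanced but incomplete. The forecaster argued that the proton-like H8 should be meeting H1, so it expected the bond from N8 to H8 to be substantially broken. The forecaster judged all partial bonds to stand roughly in the middle between their two sides, so it expected a central transition state.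

Now I read the drawn structures myself. The reactant carries a formamide group and an amine group on neighbouring carbons of the chain. The products are `CC1N[C:1](=O)[NH:8]C1C` and `[H][H]`. N8-C1 forms and closes a five-membered ring. H8-H1 forms. C1-H1 breaks. N8-H8 breaks. The four reacting atoms make a ring of four at the saddle point. That much I commit to.

Next question: what does the square look like? The calculation gives lengths of 1.29 Å for H8-H1 and 1.60 Å for N8-C1 and 1.84 Å for C1-H1 and 1.14 Å for N8-H8 at the transition state.

How far has each bond changed? I need a convention for that: bond orders are Wiberg bond orders in the IAO basis and charges are IAO charges, at B3LYP-D3(BJ)/def2-SVP on the data set's geometries. On the ring-closing bond, N8-C1 has made 63% of its change in bond order at the transition state. On the formyl hydrogen, C1-H1 has made 70% of its change in bond order. On the amine hydrogen, N8-H8 has made 37% of its change in bond order. On the dihydrogen bond, H8-H1 has made 25% of its change in bond order. For the whole set, on average the four forming and breaking bonds stand at 49% of their change in bond order. Against the guess that all partial bonds would stand roughly in the middle, though, C1-H1 is further along and H8-H1 is less far along.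

I check the charges on the two hydrogens. The calculation gives a charge of -0.42 e on H1 and a charge of 0.24 e on H8.

Now the height. The convention comes in here: barriers are counted from the reactant as the data set optimised it on its own; unless something else is named they are given in electronic energy, in the gas phase, at B3LYP-D3/TZVP. The saddle point and the energies, at B3LYP-D3/TZVP, come from the RGD1 data set, which assigned the saddle point to this reaction with a trained classifier and reports no path followed from it at a DFT level; ours, on the data set's geometries, are the bond orders and charges, at B3LYP-D3(BJ)/def2-SVP. The calculation gives a barrier in electronic energy at B3LYP-D3/TZVP in the gas phase (above the reactant as the data set optimised it on its own) that comes to 74.7 kcal/mol. For the two sides it gives a reaction energy in electronic energy at B3LYP-D3/TZVP in the gas phase (between the molecules of the two sides, each as the data set optimised it on its own) that comes to 7.7 kcal/mol. For the way back it gives a 67.1 kcal/mol reverse barrier in electronic energy at B3LYP-D3/TZVP in the gas phase (above the separate products, each as the data set optimised it on its own).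

I take the verdicts one at a time. On the barrier: the blind forecast of 78.0 kcal/mol for the barrier in electronic energy at B3LYP-D3/TZVP in the gas phase (above the reactant as the data set optimised it on its own) lies 3.3 kcal/mol over the calculated value. On the ring-closing bond: the blind forecast of 1.95 Å for N8-C1 at the transition state is 0.35 Å longer than the calculated value. On the amine bond to hydrogen: the forecast of 1.35 Å for N8-H8 is 0.21 Å longer than the calculated value. On the look of the saddle point: the blind forecast that the transition state would be central holds: this is a central transition state.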